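`CC(=O)[C:8]([CH:7]=[CH2:2])=[CH2:5].Clc1ccccc1[CH:3]=[O:4]`

Start with what is drawn. The diene carbons run C2, C7, C8, C5, and C2 and C5 are its two methylene ends. An acetyl group sits on C8, the inner carbon next to C5, while C7 carries hydrogen alone. In the aldehyde, C3 bears the carbonyl oxygen O4 and a benzene ring with a chlorine ortho to C3. Written out, the step is `CC(=O)[C:8]([CH:7]=[CH2:2])=[CH2:5].Clc1ccccc1[CH:3]=[O:4]>>CC(=O)[C:8]1=[CH:7][CH2:2][C@@H:3](c2ccccc2Cl)[O:4][CH2:5]1`.

As drawn, from left to right, this step is a hetero-Diels-Alder reaction of a diene with a heterodienophile.

Two bonds form, C2-C3 and C5-O4, and they close a ring of six atoms: C2, C3, O4, C5, C8, C7. C7-C8 rises to a double bond. C2-C7, C8-C5 and C3-O4 each drop to a single bond.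

The forecaster reasoned that the diene carried an electron-withdrawing group and that the aldehyde was itself an electrophile. It thought the match inverse in character. The forecaster assumed that aldehydes were sluggish partners without acid activation. It judged that both points should push the barrier up. For the overall energy, one would expect two pi bonds traded for two sigma bonds to release energy. The forecaster expected a smaller release than in an all-carbon analogue because the strong carbonyl pi bond would be spent and one conjugation of the dienone would be lost. It thought the enone conjugation kept in the product should give some of that back.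

Before any energy: unless something else is named, barriers are counted from the separated molecules and given in electronic energy, in the gas phase, at ωB97M-V/def2-TZVP//B3LYP-D3(BJ)/def2-SVP. The calculation places the saddle point at a barrier of 17.3 kcal/mol at ωB97M-V/def2-TZVP//B3LYP-D3(BJ)/def2-SVP in the gas phase, in electronic energy, above the separated molecules. The blind forecast of 28.0 kcal/mol for the barrier in electronic energy above the separated molecules at ωB97M-V/def2-TZVP//B3LYP-D3(BJ)/def2-SVP in the gas phase proved 10.7 kcal/mol too high.

Now the kinds of energy, one at a time. Next in line comes a barrier of 19.1 kcal/mol at ωB97M-V/def2-TZVP//B3LYP-D3(BJ)/def2-SVP in the gas phase, in electronic energy with zero-point energy, above the separated molecules. The enthalpy of activation is the heat content of the saddle point minus that of the reactants, with vibrational and thermal energy counted in. Here that comes to a barrier of 18.2 kcal/mol at ωB97M-V/def2-TZVP//B3LYP-D3(BJ)/def2-SVP in the gas phase, in enthalpy, above the separated molecules. Free energy then gives a barrier of 33.1 kcal/mol at ωB97M-V/def2-TZVP//B3LYP-D3(BJ)/def2-SVP in the gas phase, in free energy (harmonic, 1 atm), above the separated molecules. Treating the low modes after Grimme brings a barrier of 33.9 kcal/mol at ωB97M-V/def2-TZVP//B3LYP-D3(BJ)/def2-SVP in the gas phase, in free energy (low modes after Grimme, 1 atm), above the separated molecules. Switching the standard state brings a barrier of 31.2 kcal/mol at ωB97M-V/def2-TZVP//B3LYP-D3(BJ)/def2-SVP in the gas phase, in free energy (harmonic, 1 M), above the separated molecules. Both changes at once bring a barrier of 32.0 kcal/mol at ωB97M-V/def2-TZVP//B3LYP-D3(BJ)/def2-SVP in the gas phase, in free energy (low modes after Grimme, 1 M), above the separated molecules.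

So far every count has started from the separated molecules. A second zero is the complex that the two partners form at the reactant end of the path. From that complex the saddle point stands at a barrier of 25.8 kcal/mol at ωB97M-V/def2-TZVP//B3LYP-D3(BJ)/def2-SVP in the gas phase, in electronic energy, above the complex of the two partners. In enthalpy the same saddle point stands at a barrier of 25.5 kcal/mol at ωB97M-V/def2-TZVP//B3LYP-D3(BJ)/def2-SVP in the gas phase, in enthalpy, above the complex of the two partners. In free energy the count comes to a barrier of 28.8 kcal/mol at ωB97M-V/def2-TZVP//B3LYP-D3(BJ)/def2-SVP in the gas phase, in free energy (harmonic, 1 atm), above the complex of the two partners.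

Now where the step leads.

The step has a -31.9 kcal/mol reaction energy at ωB97M-V/def2-TZVP//B3LYP-D3(BJ)/def2-SVP in the gas phase, in electronic energy, between the separate, relaxed molecules of the two sides. The blind forecast of -19.0 kcal/mol for the reaction energy in electronic energy between the separate, relaxed molecules of the two sides at ωB97M-V/def2-TZVP//B3LYP-D3(BJ)/def2-SVP in the gas phase proved 12.9 kcal/mol too high. The path has a -16.1 kcal/mol reaction energy at ωB97M-V/def2-TZVP//B3LYP-D3(BJ)/def2-SVP in the gas phase, in electronic energy, between the minima at the two ends of the path. The same path has a -12.9 kcal/mol reaction energy at B3LYP-D3(BJ)/def2-SVP in the gas phase, in electronic energy, between the minima at the two ends of the path.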